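Let us look at the bonds to make and break in `C[C:1]#[N+:4][CH-:7]/[C:5](C)=[C:10](/c1ccncc1)[CH3:6]>>C/[CH:1]=[N:4]/[CH:7]=[C:5](/C)[C:10](c1ccncc1)=[CH2:6]`: H6-C1 forms and H6-C6 breaks. C6 is the methyl carbon on C10, and C1 carries another methyl group and the triple bond to N4. Around the chain, C6-C10 rises to a double bond, C10-C5 drops to a single bond, C5-C7 rises to a double bond, and N4-C1 drops to a double bond.

As drawn, from left to right, this step is a [1,6] shift of hydrogen from a methyl group, cis to the dipole on the far carbon of the vinyl group, to the nitrile carbon of a C-vinyl nitrile ylide, giving a 2-azatriene.

How high is the saddle point above `CC#[N+][CH-]/C(C)=C(\C)c1ccncc1`? And what becomes of that height as we change the kind of energy, the level and the medium?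

We need a convention on the board: unless the sentence names something else, read every energy as electronic energy at ωB97M-V/def2-TZVP on geometries from B3LYP-D3(BJ)/def2-SVP in the gas phase and every barrier as measured from the reactant at its lowest located minimum. On that footing the step faces a 14.0 kcal/mol barrier at ωB97M-V/def2-TZVP//B3LYP-D3(BJ)/def2-SVP in the gas phase, in electronic energy, above the reactant at its lowest located minimum.

Now we climb the ladder of energies, rung by rung. The next rung carries an 11.8 kcal/mol barrier at ωB97M-V/def2-TZVP//B3LYP-D3(BJ)/def2-SVP in the gas phase, in electronic energy with zero-point energy, above the reactant at its lowest located minimum. Beyond it we write a 10.9 kcal/mol barrier at ωB97M-V/def2-TZVP//B3LYP-D3(BJ)/def2-SVP in the gas phase, in enthalpy, above the reactant at its lowest located minimum. The rung above that holds a 13.4 kcal/mol barrier at ωB97M-V/def2-TZVP//B3LYP-D3(BJ)/def2-SVP in the gas phase, in free energy (harmonic, 1 atm), above the reactant at its lowest located minimum.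

The treatment of low modes after Grimme gives each vibration an entropy between that of a harmonic oscillator and that of a free rotor, the softer the vibration, the closer to the rotor, while zero-point energy and enthalpy stay harmonic. With that treatment the step shows a 13.0 kcal/mol barrier at ωB97M-V/def2-TZVP//B3LYP-D3(BJ)/def2-SVP in the gas phase, in free energy (low modes after Grimme, 1 atm), above the reactant at its lowest located minimum. Changing the standard state, we write a 13.0 kcal/mol barrier at ωB97M-V/def2-TZVP//B3LYP-D3(BJ)/def2-SVP in the gas phase, in free energy (low modes after Grimme, 1 M), above the reactant at its lowest located minimum. Its harmonic partner is a 13.4 kcal/mol barrier at ωB97M-V/def2-TZVP//B3LYP-D3(BJ)/def2-SVP in the gas phase, in free energy (harmonic, 1 M), above the reactant at its lowest located minimum.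

Next we keep the geometries and change the level. Side by side, the barrier in electronic energy above the reactant at its lowest located minimum in the gas phase, always with the saddle point and the minima on both sides as optimised at B3LYP-D3(BJ)/def2-SVP, comes to 11.7 kcal/mol at B3LYP-D3(BJ)/def2-SVP, 15.3 kcal/mol at M06-2X/def2-TZVP, 10.1 kcal/mol at PBE0-D3(BJ)/def2-SVP, 13.6 kcal/mol at ωB97X-D/def2-TZVP and 14.0 kcal/mol at ωB97M-V/def2-TZVP. Taking these one at a time, going from B3LYP-D3(BJ)/def2-SVP to M06-2X/def2-TZVP//B3LYP-D3(BJ)/def2-SVP, in electronic energy in the gas phase, raises the barrier, counted from the reactant at its lowest located minimum, by 3.6 kcal/mol. Likewise, going from B3LYP-D3(BJ)/def2-SVP to PBE0-D3(BJ)/def2-SVP//B3LYP-D3(BJ)/def2-SVP, in electronic energy in the gas phase, lowers the barrier, counted from the reactant at its lowest located minimum, by 1.6 kcal/mol. In the same way, going from B3LYP-D3(BJ)/def2-SVP to ωB97X-D/def2-TZVP//B3LYP-D3(BJ)/def2-SVP, in electronic energy in the gas phase, raises the barrier, counted from the reactant at its lowest located minimum, by 1.9 kcal/mol.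

We turn last to the continuum media. Acetonitrile comes up on the board: the barrier, counted from the reactant at its lowest located minimum, moves by 0.9 kcal/mol on the way from the gas phase into a conductor-like polarizable continuum model of acetonitrile, at B3LYP-D3(BJ)/def2-SVP, in electronic energy: the two values count as about the same. With its second model, the barrier, counted from the reactant at its lowest located minimum, rises by 1.6 kcal/mol on the way from the gas phase into the SMD (solvation model based on density) continuum model of acetonitrile, at B3LYP-D3(BJ)/def2-SVP, in electronic energy. Toluene comes next: the barrier, counted from the reactant at its lowest located minimum, moves by 0.5 kcal/mol on the way from the gas phase into a conductor-like polarizable continuum model of toluene, at B3LYP-D3(BJ)/def2-SVP, in electronic energy: the two values count as about the same. With its second model, the barrier, counted from the reactant at its lowest located minimum, rises by 1.2 kcal/mol on the way from the gas phase into the SMD (solvation model based on density) continuum model of toluene, at B3LYP-D3(BJ)/def2-SVP, in electronic energy.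

Where does the step lead? The path ends at `C=C(/C(C)=C\N=C\C)c1ccncc1`. The step carries a -26.4 kcal/mol reaction energy at ωB97M-V/def2-TZVP//B3LYP-D3(BJ)/def2-SVP in the gas phase, in electronic energy, between the minima at the two ends of the path. It also carries a -20.1 kcal/mol reaction energy at B3LYP-D3(BJ)/def2-SVP in the gas phase, in electronic energy, between the minima at the two ends of the path.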